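Two bonds are at stake in `CC(C)[S@@:3](=O)[O:1][CH2:6][CH:2]=[C:5](C)C>>CC(C)[S@:3](=O)([C:5](C)(C)[CH:2]=[CH2:6])=[O:1]`: C5-S3 forms and C6-O1 breaks. The step drawn here, read from left to right, is a [2,3] rearrangement of an allyl sulfinate to an allyl sulfone. Read the left side atom by atom. Sulfur S3 carries an isopropyl group and a double-bonded oxygen, and its other oxygen, O1, is tied to the methylene carbon C6. C6 is joined to C2, and C2 is double-bonded to C5, which bears two methyl groups.

Other bonds change on the way as well. C5-C2 drops to a single bond, C2-C6 rises to a double bond, and O1-S3 rises to a double bond. Sulfur ends up holding two double-bonded oxygens, the isopropyl group and C5, the carbon with the two methyl groups, while C6 becomes a terminal methylene. At the transition state the reacting atoms form a ring of five atoms: S3, O1, C6, C2 and C5.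

Plain questions come next. How high is the barrier? From which point is it counted? How far does the number move when the same structures go to another level of theory? And where does the step end, above or below the sulfinate?

Before any number, the ground rules: energies are given in electronic energy at ωB97M-V/def2-TZVP//B3LYP-D3(BJ)/def2-SVP in the gas phase and a barrier is counted from the reactant at its lowest located minimum, unless something else is named. The climb to the saddle point comes out as a barrier of 34.1 kcal/mol in electronic energy above the reactant at its lowest located minimum at ωB97M-V/def2-TZVP//B3LYP-D3(BJ)/def2-SVP in the gas phase. Another count starts from the minimum that the path itself reaches at its reactant end. From there the same saddle point carries a barrier of 32.8 kcal/mol in electronic energy above the minimum at the reactant end of the path at ωB97M-V/def2-TZVP//B3LYP-D3(BJ)/def2-SVP in the gas phase.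

Now the level. The geometries stay put and only the energy method changes. Level after level on the same structures (the saddle point and the minima on both sides, from B3LYP-D3(BJ)/def2-SVP), the barrier in electronic energy above the reactant at its lowest located minimum in the gas phase reads 33.1 kcal/mol at B3LYP-D3(BJ)/def2-SVP, 36.0 kcal/mol at M06-2X/def2-TZVP, 35.0 kcal/mol at PBE0-D3(BJ)/def2-SVP, 40.3 kcal/mol at ωB97X-D/def2-SVP and 34.1 kcal/mol at ωB97M-V/def2-TZVP. Take the level that produced the geometries as the reference, one comparison at a time. Going from B3LYP-D3(BJ)/def2-SVP to M06-2X/def2-TZVP//B3LYP-D3(BJ)/def2-SVP, in electronic energy in the gas phase, raises the barrier, counted from the reactant at its lowest located minimum, by 2.9 kcal/mol. Next, going from B3LYP-D3(BJ)/def2-SVP to PBE0-D3(BJ)/def2-SVP//B3LYP-D3(BJ)/def2-SVP, in electronic energy in the gas phase, raises the barrier, counted from the reactant at its lowest located minimum, by 1.9 kcal/mol. Then, going from B3LYP-D3(BJ)/def2-SVP to ωB97X-D/def2-SVP//B3LYP-D3(BJ)/def2-SVP, in electronic energy in the gas phase, raises the barrier, counted from the reactant at its lowest located minimum, by 7.2 kcal/mol.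

That leaves the end of the path. The step shows a reaction energy that comes to 6.4 kcal/mol in electronic energy between the minima at the two ends of the path at B3LYP-D3(BJ)/def2-SVP in the gas phase. The sulfone ends on a reaction energy that comes to -5.9 kcal/mol in electronic energy between the minima at the two ends of the path at ωB97M-V/def2-TZVP//B3LYP-D3(BJ)/def2-SVP in the gas phase.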